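Which groups sit on or next to the reacting atoms? The reaction as drawn is `CC(=O)O[C:1]([CH:6]=[CH2:5])=[CH2:8].O=C1OC[CH:2]=[CH:9]1>>CC(=O)O[C:1]1=[CH:6][CH2:5][C@H:9]2C(=O)OC[C@H:2]2[CH2:8]1`.

As drawn, from left to right, this step is a Diels-Alder reaction.

What is each molecule? The diene `[CH2:5]=[CH:6][C:1](=[CH2:8])OC(C)=O` is a chain of four carbons, C8, C1, C6 and C5, with its double bonds drawn at C1-C8 and C5-C6. An acetoxy group sits on the inner carbon C1, bound through oxygen, and C5 and C8 are bare methylene ends. The second molecule, `O=C1[CH:9]=[CH:2]CO1`, is a five-membered ring ester with its carbon-carbon double bond at C9-C2. C9 bears the carbonyl carbon of the ring, C2 bears the methylene group that leads to the ring oxygen, and each of the two carries one hydrogen.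

Which bonds change? Two bonds form, C5-C9 and C8-C2. C1-C8, C5-C6 and C9-C2 each drop to a single bond, and C6-C1 rises to a double bond.

What is new in the product? `CC(=O)O[C:1]1=[CH:6][CH2:5][C@H:9]2C(=O)OC[C@H:2]2[CH2:8]1` holds a new six-membered carbon ring that shares C2 and C9 with the ring ester. C2 and C9 are now saturated ring-fusion carbons with one hydrogen each, and C5 and C8 are ring methylene groups.

In this class two molecules meet at the saddle point; level, geometries and harmonic frequencies: B3LYP-D3(BJ)/def2-SVP, gas phase; both barriers count from the separated molecules.

To the electronic barrier is added the change in zero-point energy, the energy that a molecule's vibrations keep even at absolute zero.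

This step's barrier: 12.0 kcal/mol in electronic energy, 13.6 kcal/mol with zero-point energy; the correction is +1.6 kcal/mol.

Over 3,922 counted steps of the class: a median correction of +1.7 kcal/mol, +1.3 kcal/mol to +2.1 kcal/mol for four in five; this step's correction lies inside that range.

The rule to carry over: electronic barrier plus 1.7 kcal/mol gives the barrier with zero-point energy, within 0.4 kcal/mol for at least four in five counted steps.

Applied here the rule yields 13.7 kcal/mol, the calculation 13.6 kcal/mol; that leaves 0.1 kcal/mol, which is inside the margin.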